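What happens to the barrier when nitrous oxide adds to a cyclohexene and the ethyl group on the double bond is replaced by an ethoxycarbonyl group?

Let us begin with what the drawings tell us. Here is the ethyl member as a whole reaction: `[N-:2]=[N+:5]=[O:1].CC[C:9]1=[CH:8]CCCC1>>CC[C@:9]12CCCC[C@H:8]1[N:2]=[N:5][O:1]2`. The alkene partner is `CC[C:9]1=[CH:8]CCCC1`. Its double bond runs between C8 and C9; C9 carries the ethyl group and a ring carbon, while C8 carries a hydrogen and a ring carbon. The other partner, `[N-:2]=[N+:5]=[O:1]`, has O1 at one end, N2 at the other and N5 in the middle. In the second member the alkene is `CCOC(=O)[C:9]1=[CH:8]CCCC1`, with the ethoxycarbonyl group standing on C9 and everything else as before. In both members O1-C9 forms and N2-C8 forms in the same step. The group that we changed therefore sits directly on an atom that takes on a new bond, and C8, right next to it, takes on the other one.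

What would one expect from these structures alone? The forecaster reasoned that the ester would make C8 the electron-poor end of the double bond. It reasoned that charge developing on C9 should spread into the carbonyl of the ester. The forecaster thought that the ethyl group would offer no such help. The forecaster expected the ethoxycarbonyl member to have the lower barrier, and it guessed a size for the gap.

For the energies, the level is ωB97M-V/def2-TZVP//B3LYP-D3(BJ)/def2-SVP in the gas phase, the energies are given in electronic energy and a barrier is counted from the separated molecules, unless something else is named. The blind forecast that the ethoxycarbonyl member would have the lower barrier does not hold: the barrier in electronic energy above the separated molecules at ωB97M-V/def2-TZVP//B3LYP-D3(BJ)/def2-SVP in the gas phase for the ethoxycarbonyl member, 30.5 kcal/mol, is higher than that for the ethyl member, 28.7 kcal/mol. On the size of the gap, the blind forecast of 2.0 kcal/mol for the gap by which the ethoxycarbonyl member would lie below the other, both barriers taken in electronic energy above the separated molecules at ωB97M-V/def2-TZVP//B3LYP-D3(BJ)/def2-SVP in the gas phase, came out 3.8 kcal/mol too large. Set member against member, the barrier in electronic energy above the separated molecules at ωB97M-V/def2-TZVP//B3LYP-D3(BJ)/def2-SVP in the gas phase of the ethyl member lies 1.8 kcal/mol below that of the ethoxycarbonyl member.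

Now let us visit each transition state, one bond at a time. In both members the reacting atoms form a ring of five atoms there. The ethoxycarbonyl member is s-cis: the carbonyl oxygen lies on the same side of its bond to C9 as the double bond C9-C8. For the bonds, the bond orders are of Wiberg's kind, in the IAO basis, at B3LYP-D3(BJ)/def2-SVP.

Start at the atom that carries the group: what of O1-C9? The two members are about the same in the O1-C9 distance and the mean share of their change in bond order that the two forming bonds have made, all at the transition state. Next comes the bond at the neighbouring carbon: N2-C8 at the transition state of the ethoxycarbonyl member, 1.92 Å, is shorter than that bond at the transition state of the ethyl member, 2.01 Å. Comparing the two forming bonds with each other, at the transition state of the ethoxycarbonyl member, O1-C9 is less advanced than N2-C8. On how evenly the bonds develop, the synchronicity at the transition state of the ethoxycarbonyl member, 0.77, is smaller than that at the transition state of the ethyl member, 0.84. As for the place of the saddle point along the path, the transition state is central in both members.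

Where does the step end? In the calculation, the reaction energy in electronic energy between the separate, relaxed molecules of the two sides at ωB97M-V/def2-TZVP//B3LYP-D3(BJ)/def2-SVP in the gas phase for the ethoxycarbonyl member, -7.9 kcal/mol, is higher than that for the ethyl member, -13.7 kcal/mol. The calculation also carries a second pair of barriers: the barrier in electronic energy above the separated molecules at B3LYP-D3(BJ)/def2-SVP in the gas phase for the ethoxycarbonyl member, 25.3 kcal/mol, is higher than that for the ethyl member, 23.2 kcal/mol.

How does the barrier go with the N2-C8 distance at the transition state?

In this pair the lower barrier in electronic energy above the separated molecules at ωB97M-V/def2-TZVP//B3LYP-D3(BJ)/def2-SVP in the gas phase goes with the longer N2-C8 distance at the transition state.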